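The forecaster could see the structures, the bonds that change, the level and the medium; it could see no number from the calculation. What has to be known at the outset is what is drawn, and the step is `Fc1ccccc1[CH2:3][C:9](=[O:7])[N-:8][Cl:5]>>Fc1ccccc1[CH2:3][N:8]=[C:9]=[O:7].[Cl-:5]`. The step drawn here, read from left to right, is a Hofmann rearrangement of an N-haloamide anion to an isocyanate and a halide ion.

Read from the left, N8 bears Cl5 and the formal negative charge, and it is joined to the carbonyl carbon C9. C9 also carries O7 and the methylene carbon C3, and C3 carries the ortho-fluorophenyl ring. On the right, C3-N8 is a new bond, C3-C9 is lost, N8-Cl5 is lost and chloride stands free. C9-N8 rises to a double bond.

What can be said from that alone? The forecaster reasoned that the three drawn changes would share one transition state. It pictured C3 sliding across the carbon-nitrogen edge and bonded in part to C9 and N8 at once. How high should that be? The forecaster judged the anionic nitrogen to be a strong driving force. Chloride should be a good leaving group, and it should be well solvated. The ring should help the migrating carbon only weakly, and the forecaster mistakenly thought of C3 as an unactivated migrant, though it is benzylic. The forecaster concluded with one figure for the barrier.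

And the lengths? C3 should stand roughly midway between its origin and its destination. The forecaster expected a stretched C3-C9 and a somewhat longer C3-N8 because chlorine loss should run slightly ahead of the carbon migration. The forecaster assumed that each bond would be partly made or partly broken, and it expected the transition state to sit in the middle of the path.

Each of these claims needs a number, and every energy needs a reference: barriers are counted from the minimum at the reactant end of the path; unless something else is named they are given in enthalpy, in a conductor-like polarizable continuum model of water, at ωB97M-V/def2-TZVP//B3LYP-D3(BJ)/ma-def2-SVP (with p functions on hydrogen); the geometries were optimised in that medium too. What separates the two ends of the path? The step carries a -34.9 kcal/mol reaction energy in enthalpy between the minima at the two ends of the path at ωB97M-V/def2-TZVP//B3LYP-D3(BJ)/ma-def2-SVP (with p functions on hydrogen) in a conductor-like polarizable continuum model of water. How high is the barrier between them? The calculation gives a barrier of 20.8 kcal/mol in enthalpy above the minimum at the reactant end of the path at ωB97M-V/def2-TZVP//B3LYP-D3(BJ)/ma-def2-SVP (with p functions on hydrogen) in a conductor-like polarizable continuum model of water. The blind forecast of 23.0 kcal/mol for the barrier in enthalpy above the minimum at the reactant end of the path at ωB97M-V/def2-TZVP//B3LYP-D3(BJ)/ma-def2-SVP (with p functions on hydrogen) in a conductor-like polarizable continuum model of water lies 2.2 kcal/mol over the calculated value. Is there a resting point on the way up? The path has a single stage.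

Now the geometry, beginning with the bond that must break. The anion has C3-C9 measuring 1.55 Å at the reactant end of the path. How far has that bond stretched at the top of the climb? The optimised structure has C3-C9 measuring 1.77 Å at the transition state. The forecast of 1.95 Å for C3-C9 is 0.18 Å longer than the calculated value.

What of the bond that forms? The isocyanate has C3-N8 measuring 1.45 Å at the product end of the path. The computed figure for the same pair of atoms on the way there is C3-N8 measuring 2.12 Å at the transition state. The forecast of 2.05 Å for C3-N8 is 0.07 Å shorter than the calculated value and counts as a hit.

The third drawn change concerns chlorine, with N8-Cl5 measuring 1.82 Å at the reactant end of the path and then N8-Cl5 measuring 2.44 Å at the transition state.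

Lengths alone leave open how far each bond has come, and that calls for bond orders and charges: the charges are IAO charges and the bond orders are of Wiberg's kind, in the IAO basis, at B3LYP-D3(BJ)/ma-def2-SVP (with p functions on hydrogen). Where has the charge gone? The pair for the nitrogen is -0.54 e on N8 at the reactant end of the path and -0.34 e on N8 at the transition state. The pair for the chlorine is -0.14 e on Cl5 at the reactant end of the path and -0.72 e on Cl5 at the transition state.

What do the bonds themselves carry? The new bond stands at a C3-N8 bond order of 0.25. The bond order of C3-C9 at the transition state, 0.54, is larger than that of N8-Cl5, 0.31. The remaining two bonds of the carbonyl carbon carry a C9-N8 bond order of 1.74 at the transition state and an O7-C9 bond order of 1.61.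

How far along is each change, counted from end to end? C3-N8 has made 25% of its change in bond order. C3-C9 has made 41% of its change in bond order. N8-Cl5 has made 66% of its change in bond order. The three forming and breaking bonds have made 44% of their change in bond order on average. The blind forecast that the transition state would be central holds: the saddle point is central.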